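`CC(C)(C)/[CH:2]=[CH:7]/[CH2:5][O:6][CH:9]=[CH2:4]>>CC(C)(C)[C@@H:2]([CH2:4][CH:9]=[O:6])[CH:7]=[CH2:5]`

`COC/[CH:2]=[CH:7]/[CH2:5][O:6][CH:9]=[CH2:4]>>COC[C@@H:2]([CH2:4][CH:9]=[O:6])[CH:7]=[CH2:5]`

The two reactions shown share their class: either one, taken from left to right as drawn, is a Claisen-type [3,3]-sigmatropic rearrangement of an allyl vinyl or allyl aryl ether, sulfide or amine.

The single change between the two structures is the group on C2: a tert-butyl group in the tert-butyl member, a methoxymethyl group in the methoxymethyl member. On the left-hand side of each reaction stands an open-chain allyl vinyl ether. A double bond joins C4 and C9, O6 links C9 to C5, C5 is bonded to C7, and a second double bond joins C7 and C2. On the right-hand side stands an open-chain aldehyde. C9 is the aldehyde carbon, with O6 as its oxygen; C4 is a methylene bridge between C9 and C2; C7 and C5 form a vinyl group on C2, with C5 as its methylene end. In both reactions the right-hand side has the new bond C4-C2, and the bond O6-C5 is lost. C9-O6 rises to a double bond, and so does C5-C7; C4-C9 drops to a single bond, and so does C7-C2. The changed group stands directly on C2 on both sides of each reaction, and C2 is an atom whose bonds change: a doubly bonded carbon on the left-hand side, a carbon with four single bonds on the right-hand side.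

The same structures, optimised at B3LYP-D3(BJ)/def2-SVP, are used for both kinds of energy, and the harmonic frequencies come from that level; neither the level nor the medium changes: each number is a reaction energy at B3LYP-D3(BJ)/def2-SVP in the gas phase; a difference of 1.0 kcal/mol or less is too close to call; above that, the lower reaction energy is the more negative or less positive one; one definition serves both members: right-hand side less left-hand side, taken between the reactant and the product, each at its lowest located minimum; a molecule's zero-point-corrected energy takes in, beside the electronic energy, the energy that its harmonic vibrations keep at absolute zero. The reaction energies in electronic energy are -13.0 kcal/mol (the tert-butyl member) and -16.8 kcal/mol (the methoxymethyl member), so that the methoxymethyl member lies 3.8 kcal/mol lower. In the zero-point-corrected energy the reaction energy of the tert-butyl member is -13.6 kcal/mol and that of the methoxymethyl member -17.1 kcal/mol; the difference comes to 3.5 kcal/mol, and the lower value belongs to the methoxymethyl member. On paper, the methoxymethyl member's reaction forwards and the tert-butyl member's backwards add up to an exchange, whose energy is the methoxymethyl member's reaction energy less the tert-butyl member's. The step from electronic energy to the zero-point-corrected energy changes the reaction energy of the tert-butyl member by -0.6 kcal/mol and that of the methoxymethyl member by -0.3 kcal/mol; that takes the difference from -3.8 kcal/mol to -3.5 kcal/mol: a change of 0.3 kcal/mol. In this class, where 1,477 pairs of 1,515 reactions are counted, a pair's difference changes by a median of 0.2 kcal/mol, against 0.4 kcal/mol for a reaction energy alone, both as sizes; in eight pairs out of ten the change is 0.4 kcal/mol or less; for the 1,083 pairs that can be ranked in electronic energy, the ranking in the zero-point-corrected energy is the same in 1,047, reversed in none and too close to call in 36; this pair is part of that count. Given a further pair from this class, carry the difference in electronic energy over unchanged; eight times out of ten the difference in the zero-point-corrected energy lies within 0.4 kcal/mol of that; the ranking is kept in 1,047 of 1,083 ranked pairs; one reaction energy alone shifts by 0.4 kcal/mol in the median, at least double the 0.2 kcal/mol of a difference; what is measured is the change of the kind of energy, not the error of the harmonic treatment. For this pair the rule is off by 0.3 kcal/mol, a miss within the 0.4 kcal/mol that covers eight pairs in ten; the methoxymethyl member stays the lower member, in electronic energy and in the zero-point-corrected energy.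

How often such an estimate holds was counted on some computed cases of the class; for further cases it may hold less often.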